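`O=[C:5](/[N:7]=[N:6]\[CH3:2])[NH2:3]`

Six atoms make up the ring in which the bonds change at the saddle point: H3, N3, C5, N7, N6 and C2. The starting material is `C/N=N\C(N)=O`, with labels `O=[C:5](/[N:7]=[N:6]\[CH3:2])[NH2:3]`. Reading along the chain, the methyl carbon C2 is bonded to N6, N6 is doubly bonded to N7, N7 is bonded to the carbonyl carbon C5, and C5 carries the amino nitrogen N3 with its hydrogen H3. The only link missing from the ring is the one between H3 and C2.

The products are `[CH4:2]`, `[NH:3]=[C:5]=O` and `[N:7]#[N:6]`, so the molecule ends up as three fragments. For that, N3-H3 breaks and C2-H3 forms, which hands the hydrogen from the amino group to the methyl carbon. C2-N6 breaks and C5-N7 breaks, which sets the two nitrogen atoms free. C5-N3 rises to a double bond, and N7-N6 goes on to a triple bond as drawn.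

The saddle point and the minima on both sides of it were optimised at B3LYP-D3(BJ)/def2-SVP in the gas phase; the other two levels are single points on those structures. Three bonds break and one forms in this one step. How high is the climb? How does the number differ from one level to the other? And what does the step give back once the three fragments are made?

A word on conventions comes before any energy: what follows is electronic energy at B3LYP-D3(BJ)/def2-SVP in the gas phase wherever nothing else is named, with each barrier counted from the minimum at the reactant end of the path.

As for the climb, keeping the structures of the saddle point and of the minima on both sides as B3LYP-D3(BJ)/def2-SVP gave them, the barrier in electronic energy above the minimum at the reactant end of the path in the gas phase is 43.7 kcal/mol at B3LYP-D3(BJ)/def2-SVP, 50.4 kcal/mol at M06-2X/def2-TZVP and 51.4 kcal/mol at ωB97M-V/def2-TZVP.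

Next comes the energy balance of the step. At the geometry's own level the calculation finds a reaction energy in electronic energy between the minima at the two ends of the path at B3LYP-D3(BJ)/def2-SVP in the gas phase that comes to -41.0 kcal/mol. The single points then show a reaction energy in electronic energy between the minima at the two ends of the path at M06-2X/def2-TZVP//B3LYP-D3(BJ)/def2-SVP in the gas phase that comes to -47.3 kcal/mol. The third value is a reaction energy in electronic energy between the minima at the two ends of the path at ωB97M-V/def2-TZVP//B3LYP-D3(BJ)/def2-SVP in the gas phase that comes to -47.4 kcal/mol.

That leaves the shifts of the barrier against the geometry's own level, in the same order. Going from B3LYP-D3(BJ)/def2-SVP to M06-2X/def2-TZVP//B3LYP-D3(BJ)/def2-SVP, in electronic energy in the gas phase, raises the barrier, counted from the minimum at the reactant end of the path, by 6.8 kcal/mol. Going from B3LYP-D3(BJ)/def2-SVP to ωB97M-V/def2-TZVP//B3LYP-D3(BJ)/def2-SVP, in electronic energy in the gas phase, raises the barrier, counted from the minimum at the reactant end of the path, by 7.7 kcal/mol.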